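`CO[C:7]1=[C:9](c2ncco2)[CH2:1][O:4][C:3](=O)[CH2:6]1>>CO[C:7]([C:9](c1ncco1)=[CH2:1])=[CH2:6].O=[C:3]=[O:4]`

`CCC[C:9]1=[C:7](OC)[CH2:6][C:3](=O)[O:4][CH2:1]1>>CCC[C:9]([C:7](OC)=[CH2:6])=[CH2:1].O=[C:3]=[O:4]`

The two reactions shown share their class: either one, taken from left to right as drawn, is a retro-hetero-Diels-Alder loss of carbon dioxide from a 3,6-dihydro-2-pyranone to a diene.

The oxazol-2-yl member and the propyl member share one frame. The left-hand side of each is a single molecule, a six-membered ring that holds one ring oxygen, and the right-hand side of each is two molecules, an open-chain diene and carbon dioxide. Around the ring the atoms run C7, C9, C1, O4, C3, C6 and back to C7; C7 carries a methoxy group, C3 a carbonyl oxygen, and the ring's carbon-carbon double bond joins C7 and C9. The same changes apply to both members. C6-C3 breaks and C1-O4 breaks, which opens the ring and gives C3 with its two oxygens as carbon dioxide. O4-C3 rises to a double bond. C6-C7 and C9-C1 each rise to a double bond, and C7-C9 drops to a single bond, with methylene ends at C6 and C1 on the right-hand side. The one changed group stands on C9: an oxazol-2-yl group in the oxazol-2-yl member, a propyl group in the propyl member. On the left-hand side C9 is a ring atom, on the right-hand side an inner carbon of the diene. Its bonds C7-C9 and C9-C1 both change, and the group sits on this atom on each side.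

Two reaction energies within 1.0 kcal/mol of each other are too close to call; otherwise the more negative one is named as the lower; the four reaction energies are electronic energies, computed for the gas phase; one definition serves both members: right-hand side less left-hand side, taken between the separate, relaxed molecules of the two sides; the same structures, those optimised at B3LYP-D3(BJ)/def2-SVP, are used at both levels.

The oxazol-2-yl member has a reaction energy of 1.9 kcal/mol at B3LYP-D3(BJ)/def2-SVP, the propyl member one of 0.6 kcal/mol, so that the propyl member lies 1.3 kcal/mol lower.

Taken at B3LYP-D3(BJ)/def2-TZVP, the reaction energy is -3.8 kcal/mol in the oxazol-2-yl member's case and -5.8 kcal/mol in the propyl member's: the propyl member is lower in reaction energy by 2.0 kcal/mol.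

Subtracting the oxazol-2-yl member's reaction energy from the propyl member's gives the energy of a formal exchange: the propyl member's reaction forwards, the oxazol-2-yl member's backwards.

Putting B3LYP-D3(BJ)/def2-TZVP in place of B3LYP-D3(BJ)/def2-SVP shifts the oxazol-2-yl member's reaction energy by -5.7 kcal/mol and the propyl member's by -6.4 kcal/mol: the difference goes from -1.3 kcal/mol to -2.0 kcal/mol, a change of 0.7 kcal/mol.

For this class the count runs over 387 pairs, which draw on 306 reactions: by size, reaction energies shift by 6.6 kcal/mol in the median and differences change by 0.3 kcal/mol; eight in ten differences change by no more than 0.8 kcal/mol; a lower member is named at B3LYP-D3(BJ)/def2-SVP in 285 pairs; at B3LYP-D3(BJ)/def2-TZVP that member stays lower in 259, gives way in none, and the call is too close in 26; that count includes this pair.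

If a further pair from the class is to be judged, the difference at B3LYP-D3(BJ)/def2-SVP is kept as the estimate at B3LYP-D3(BJ)/def2-TZVP, with 0.8 kcal/mol either way covering eight cases out of ten; the ranking is kept in 259 of 285 ranked pairs; single reaction energies are shifted at least twice as much, 6.6 kcal/mol against 0.3 kcal/mol in the median; the accuracy of either level is not what these counts test.

This pair's own difference changes by 0.7 kcal/mol between the two settings, within the rule's 0.8 kcal/mol; and the propyl member keeps the lower reaction energy from B3LYP-D3(BJ)/def2-SVP to B3LYP-D3(BJ)/def2-TZVP.

How often such an estimate holds was counted on some computed cases of the class; for further cases it may hold less often.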